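The bonds to break in `C[C:9]1=[C:7](Br)[C:3](=[O:5])[C:4](=[O:6])[O:10]1>>C[C:9]([C:7](Br)=[C:3]=[O:5])=[O:10].[C-:4]#[O+:6]` are O10-C4 and C4-C3. No pair of atoms that stands apart in the reactant becomes bonded. The reactant `C[C:9]1=[C:7](Br)[C:3](=[O:5])[C:4](=[O:6])[O:10]1` holds a ring of five atoms, with a methyl group and a bromine on neighbouring ring carbons. O10-C4 and C4-C3 are the two ring bonds that hold C4, so losing both frees C4, which carries O6. C4-O6 rises to a triple bond, and the pair departs as `[C-]#[O+]`. In the chain that stays, O10-C9 rises to a double bond, C7-C9 drops to a single bond and C3-C7 rises to a double bond. C9 keeps its methyl group, C7 keeps the bromine and C3 keeps O5, which gives `CC(=O)C(Br)=C=O`. The step drawn here, read from left to right, is a loss of carbon monoxide from a furan-2,3-dione to an alpha-oxoketene.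

How high is the saddle point between these structures? One convention comes ahead of any number: what follows is electronic energy at ωB97M-V/def2-TZVP on geometries from B3LYP-D3(BJ)/def2-SVP in the gas phase wherever nothing else is named, with each barrier counted from the reactant at its lowest located minimum. The calculation finds a barrier in electronic energy above the reactant at its lowest located minimum at ωB97M-V/def2-TZVP//B3LYP-D3(BJ)/def2-SVP in the gas phase that comes to 30.2 kcal/mol.

From which other point can the count start? The path itself begins at a minimum of its own. For that start, the computed climb is a barrier in electronic energy above the minimum at the reactant end of the path at ωB97M-V/def2-TZVP//B3LYP-D3(BJ)/def2-SVP in the gas phase that comes to 30.2 kcal/mol.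

What becomes of the number when the geometries stay and the level of theory is exchanged? Keeping the structures of the saddle point and of the minima on both sides as B3LYP-D3(BJ)/def2-SVP gave them, the barrier in electronic energy above the reactant at its lowest located minimum in the gas phase is 30.3 kcal/mol at B3LYP-D3(BJ)/def2-SVP, 27.0 kcal/mol at B3LYP-D3(BJ)/def2-TZVP, 31.2 kcal/mol at M06-2X/def2-TZVP, 37.5 kcal/mol at PBE0-D3(BJ)/def2-SVP and 30.2 kcal/mol at ωB97M-V/def2-TZVP. Each of these can be set against the level that made the geometries, which yields three comparisons. In the first, in electronic energy in the gas phase, the change from B3LYP-D3(BJ)/def2-SVP to B3LYP-D3(BJ)/def2-TZVP//B3LYP-D3(BJ)/def2-SVP lowers the barrier, counted from the reactant at its lowest located minimum, by 3.3 kcal/mol. In the second, in electronic energy in the gas phase, the change from B3LYP-D3(BJ)/def2-SVP to M06-2X/def2-TZVP//B3LYP-D3(BJ)/def2-SVP moves the barrier, counted from the reactant at its lowest located minimum, by 0.9 kcal/mol, which counts as about the same. In the third, in electronic energy in the gas phase, the change from B3LYP-D3(BJ)/def2-SVP to PBE0-D3(BJ)/def2-SVP//B3LYP-D3(BJ)/def2-SVP raises the barrier, counted from the reactant at its lowest located minimum, by 7.1 kcal/mol.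

What does a medium around the molecule do to the barrier? Two solvents enter, each through two continuum models. For one of the solvents, going from the gas phase to a conductor-like polarizable continuum model of toluene at B3LYP-D3(BJ)/def2-SVP, in electronic energy, raises the barrier, counted from the reactant at its lowest located minimum, by 1.9 kcal/mol. With its other model, going from the gas phase to the SMD (solvation model based on density) continuum model of toluene at B3LYP-D3(BJ)/def2-SVP, in electronic energy, raises the barrier, counted from the reactant at its lowest located minimum, by 3.0 kcal/mol. The second solvent comes next, with its models in the same order. Here, going from the gas phase to a conductor-like polarizable continuum model of acetonitrile at B3LYP-D3(BJ)/def2-SVP, in electronic energy, raises the barrier, counted from the reactant at its lowest located minimum, by 3.6 kcal/mol. Then, going from the gas phase to the SMD (solvation model based on density) continuum model of acetonitrile at B3LYP-D3(BJ)/def2-SVP, in electronic energy, raises the barrier, counted from the reactant at its lowest located minimum, by 5.0 kcal/mol.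

Where does the step lead, once the ring is gone and both products stand at the end of the path?

The step has a reaction energy in electronic energy between the minima at the two ends of the path at ωB97M-V/def2-TZVP//B3LYP-D3(BJ)/def2-SVP in the gas phase that comes to 15.7 kcal/mol.

The same path has a reaction energy in electronic energy between the minima at the two ends of the path at B3LYP-D3(BJ)/def2-SVP in the gas phase that comes to 21.4 kcal/mol.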